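At the reactant end of the path, before any bond has started to change, the molecule is the bicyclic lactone `CC(C)[C@H]1[C@H](C)[C@H:2]2[CH:4]=[CH:5][C@@H:3]1[C:7](=O)[O:6]2`. Its two bridgehead carbons, C2 and C3, are linked by three bridges of two atoms each: the alkene unit of C4 and C5, the lactone unit of O6 and C7, and a pair of saturated ring carbons. The reaction as drawn, with its reacting atoms labelled, is `CC(C)[C@H]1[C@H](C)[C@H:2]2[CH:4]=[CH:5][C@@H:3]1[C:7](=O)[O:6]2>>O=[C:7]=[O:6].CC(C)[C@H]1[C@H](C)[CH:2]=[CH:4][CH:5]=[CH:3]1`. As drawn, from left to right, this step is a retro-Diels-Alder loss of carbon dioxide from the bicyclic adduct of a 2-pyrone and an alkene.

Take the bridgeheads in turn. C2 carries O6, C4, one hydrogen and the saturated ring carbon that bears the methyl group. C3 carries C7, C5, one hydrogen and the saturated ring carbon that bears the isopropyl group. Those two substituted carbons are bonded to each other. The methyl group therefore stands one carbon away from C2, and the isopropyl group one carbon away from C3. C7 carries a carbonyl oxygen and is joined by a single bond to O6.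

Two bonds break. C3-C7 is a carbon-carbon bond, and it breaks. C2-O6 is a carbon-oxygen bond, and it breaks as well. The lactone bridge is thereby released as carbon dioxide, `O=[C:7]=[O:6]`, and O6-C7 rises to a double bond. In the remaining ring, C5-C4 drops to a single bond. C3-C5 rises to a double bond, and C4-C2 rises to a double bond. No atom pair that is unbonded in the reactant becomes bonded in the products. The second product is the six-membered ring `CC(C)[C@@H]1[CH:3]=[CH:5][CH:4]=[CH:2][C@H]1C`, a cyclohexadiene with the methyl and isopropyl groups on its two adjacent saturated carbons. These two carbons are stereocentres on both sides of the arrow, while C2 and C3 are stereocentres in the reactant and alkene carbons in the diene. The step has one reactant and two products.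

How far a bond has come means the share that it has made of its change in Wiberg bond order between the path's two ends; energies are electronic, at B3LYP-D3(BJ)/def2-SVP, in the gas phase, counted from the minimum at the reactant end of the path. The step has a barrier of 30.8 kcal/mol and a reaction energy of -7.2 kcal/mol. At the saddle point C3-C7 measures 1.78 Å (bond order 0.60) and C2-O6 measures 2.22 Å (bond order 0.25). 54%: so far, on the mean, the two breaking bonds have come at the saddle point; over 246 steps of the class, computed alike, the median is 54%, and the middle eight tenths run from 53% to 55%: this step lies at that median. These steps split at their median reaction energy, -9.5 kcal/mol: the more downhill half has its saddle points at a median of 54%, the other half at 54%: within a point of each other: in this class the two halves do not part; this step is of the less downhill half. Beside two other classes computed alike, from the most downhill on, each with its median reaction energy and the median of how far the bonds have come at its saddle points: 92 steps of the kind a hydroboration of an alkyne by a free monomeric borane, boron and hydrogen adding to one side over four centres: -48.9 kcal/mol, 28%; this step's own class, 246 steps: -9.5 kcal/mol, 54%; 184 steps of the kind a [1,5]-sigmatropic shift of an acyl group around a cyclopentadiene ring: -2.7 kcal/mol, 49%. Over the steps of this step's class the bond in C3-C7's place is the further along at the saddle point in 0 of every 100, the one in C2-O6's place in 100; in 0 the two are level or no call can be made; in this step C2-O6 is the further along. Within one point of the median of this step's class: there lie eight of ten or more of its steps, and so much a next step of the class has to allow for.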